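How far does the barrier of this ring closure shift between two kinds of calculation, and what should I allow for on the next step of its class?

Let us take the drawing as it stands: `C=[C:5]=[CH:3][CH:8]=[C:7]=O>>C=[C:5]1[CH:8]2[C:7](=O)[CH:3]12`. The steps of one class all share one pattern of changing bonds between the same elements; in this step two carbon-carbon bonds form and two carbon-carbon double bonds become single bonds; the members are steps that start from one molecule, taken from a public data set and computed anew. The class takes in which changing bonds share an atom and leaves out all else in a structure; in size the members go up to 9 non-hydrogen atoms.

Start at the two ends of the chain in `C=[C:5]=[CH:3][CH:8]=[C:7]=O`. One end is a methylene group double-bonded to C5, and C5 is double-bonded in turn to C3, which makes an allene unit. The other end is an oxygen double-bonded to C7, and C7 is double-bonded to C8, which makes a ketene unit. Between these two units, C3 and C8 each carry one hydrogen and are joined to each other by a single bond. C5 and C7 carry no hydrogen. Read along the chain, the reacting carbons run C5, C3, C8, C7. Two new bonds are needed, and each links an end of that run to the inner carbon it is not yet bonded to: C8-C5 forms and C3-C7 forms. In the same step C3-C5 drops to a single bond and C8-C7 drops to a single bond. The product `C=[C:5]1[CH:8]2[C:7](=O)[CH:3]12` is a bicyclic ketone of two three-membered rings sharing the bond between C3 and C8; C5 now bears an exocyclic methylene group and C7 a carbonyl oxygen, while C3 and C8 each bear one hydrogen and three ring bonds.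

On geometries from B3LYP-D3(BJ)/def2-SVP throughout: electronic energies in the gas phase, with barriers from the minimum at the reactant end of the path. This step's barrier reads 51.2 kcal/mol at B3LYP-D3(BJ)/def2-SVP and 51.3 kcal/mol at ωB97M-V/def2-TZVP, a move by +0.1 kcal/mol. The class's own record, 53 steps computed alike: a median move of +0.1 kcal/mol, eight of ten from -5.1 kcal/mol to +2.6 kcal/mol: this step lies inside that span. A small median move, +0.1 kcal/mol: the allowance is what to mind; the barrier at ωB97M-V/def2-TZVP of a next step computed alike is estimated by its barrier at B3LYP-D3(BJ)/def2-SVP with the class's median added, give or take 5.2 kcal/mol: of the steps counted, eight of ten or more bear that out. With nothing added this step's barriers at B3LYP-D3(BJ)/def2-SVP and at ωB97M-V/def2-TZVP lie 0.1 kcal/mol apart; once the median is added the distance is 0.0 kcal/mol (the sum: 51.3 kcal/mol): within the allowance. This step is itself among the 53 steps counted.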